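`N#CCCC[C:7](CCCC#N)=[O+:1][O-:3].[NH3:8]`

What changes, bond by bond, when ammonia meets this carbonyl oxide? Start with what is attached to the reacting atoms. C7 carries two identical chains, each made of three methylene groups and ending in a cyano group, and its third neighbour is O1, joined to it by a double bond. O1 bears a formal positive charge and is bonded to the terminal O3, which bears a formal negative charge. N8 is the nitrogen of ammonia, with three hydrogens, one of them named H8. The step as drawn is `N#CCCC[C:7](CCCC#N)=[O+:1][O-:3].[NH3:8]>>N#CCCC[C:7](CCCC#N)([O:1][OH:3])[NH2:8]`. The step drawn here, read from left to right, is an addition of an N-H bond across a carbonyl oxide. The left side holds two molecules, the carbonyl oxide and ammonia. The right side holds a single neutral molecule, in which C7 bears an amino group and a hydroperoxy group beside its two chains. Two bonds are new on that side: C7-N8 forms, joining the nitrogen to the carbon, and O3-H8 forms at the terminal oxygen. One bond is gone: N8-H8 breaks, as H8 passes from N8 to O3. C7-O1 drops to a single bond, and both formal charges are gone. By reaction energy is meant the difference between the separate, relaxed molecules of the two sides; the geometries come from B3LYP-D3(BJ)/def2-SVP and stay the same at both levels; the energies are electronic, in the gas phase. This step's reaction energy reads -43.3 kcal/mol at M06-2X/def2-TZVP and -42.1 kcal/mol at ωB97M-V/def2-TZVP; the shift is +1.2 kcal/mol. Within the class, over 41 counted steps, the same change of level shifts the reaction energy by +0.9 kcal/mol in the median, by +0.4 kcal/mol to +1.6 kcal/mol in eight of ten; not among those counted, this step lies inside that span. For a further step of this class, the reaction energy at ωB97M-V/def2-TZVP is estimated as the one at M06-2X/def2-TZVP plus 0.9 kcal/mol, give or take 0.7 kcal/mol (how far that span reaches from its median); the margin tells how well the one level can stand in for the other in this class, not how accurate either is; 0.7 kcal/mol of margin on a median of 0.9 kcal/mol is more than half: what carries to a further step is the direction of the shift more than its size. On this step: -43.3 kcal/mol plus 0.9 kcal/mol gives -42.4 kcal/mol; at ωB97M-V/def2-TZVP the calculation gives -42.1 kcal/mol, 0.3 kcal/mol away, inside the margin; the rule aside, 1.2 kcal/mol separates the value at M06-2X/def2-TZVP from the value at ωB97M-V/def2-TZVP.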